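A: The forecaster had the structures, the bonds that change, the level and the medium in front of it, and it saw no number of the calculation. The drawing is `CCC(=O)[C:9]([CH2:4][O:1][C:2](OC)=[CH2:3])=[CH2:8]>>CCC(=O)[C:9](=[CH2:4])[CH2:8][CH2:3][C:2](OC)=[O:1]`. The step drawn here, read from left to right, is a Claisen-type [3,3]-sigmatropic rearrangement of an allyl vinyl or allyl aryl ether, sulfide or amine.

B: What can be read off that drawing alone?

A: C3-C8 forms and O1-C4 breaks. C2-O1 rises to a double bond, C4-C9 rises to a double bond, C3-C2 drops to a single bond and C9-C8 drops to a single bond. In the reactant C2 carries a methoxy group beside O1, and C9 carries a propanoyl group. In the product C2 is the carbonyl carbon of a methyl ester, and C4 is a methylene end on C9.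

B: Where did the forecaster go from there?

A: It reasoned that the methoxy group would push density toward C3. It expected the group also to stabilize a partial positive charge on C2 as O1-C4 loosened. The forecaster concluded that the barrier would lie below that of a plain allyl vinyl ether.

B: Did the propanoyl group enter into it?

A: The forecaster expected that group to draw density out of the C9-C8 double bond and to make C8 a good partner for C3.

B: What about the place of the saddle point on the path?

A: The forecaster judged that turning an ether and an enol ether into an ester carbonyl and an alkene would be strongly downhill. From that it expected an early transition state, with the forming bond still long and the breaking bond only modestly stretched. It also thought that the methoxy group would make the saddle point loose and polarized. It then guessed a figure for each of the two distances and for the barrier.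

B: Now the calculation. How high is the climb?

A: Energies are given in free energy (harmonic, 1 atm) at ωB97M-V/def2-TZVP//B3LYP-D3(BJ)/def2-SVP in the gas phase, unless something else is named, and a barrier is counted from the reactant at its lowest located minimum. The calculation gives a 21.4 kcal/mol barrier in free energy (harmonic, 1 atm) above the reactant at its lowest located minimum at ωB97M-V/def2-TZVP//B3LYP-D3(BJ)/def2-SVP in the gas phase. The blind forecast of 24.0 kcal/mol for the barrier in free energy (harmonic, 1 atm) above the reactant at its lowest located minimum at ωB97M-V/def2-TZVP//B3LYP-D3(BJ)/def2-SVP in the gas phase lies 2.6 kcal/mol over the calculated value.

B: And the far end of the step?

A: The two sides differ by a reaction energy in free energy (harmonic, 1 atm) between the separate, relaxed molecules of the two sides at ωB97M-V/def2-TZVP//B3LYP-D3(BJ)/def2-SVP in the gas phase that comes to -37.2 kcal/mol.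

B: Now the geometry, starting with the forming bond.

A: The product end of the path has a C3-C8 distance of 1.55 Å at the product end of the path, and the optimised saddle point has a C3-C8 distance of 2.27 Å at the transition state. The forecast of 2.30 Å for C3-C8 is 0.03 Å longer than the calculated value and counts as a hit.

B: And the breaking bond?

A: The calculation starts from an O1-C4 distance of 1.44 Å at the reactant end of the path and arrives at an O1-C4 distance of 1.71 Å at the transition state. The forecast of 1.95 Å for O1-C4 is 0.24 Å longer than the calculated value.

B: What does the saddle point look like as a whole?

A: The reacting atoms form a ring of six in a chair, and the structure has a single imaginary frequency of 483i cm-1. Of the stretching of the two forming and breaking bonds in the imaginary mode, O1-C4 makes up 53%.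

B: How far have the bonds come there?

A: Bond orders are Wiberg bond orders in the IAO basis and charges are IAO charges, at B3LYP-D3(BJ)/def2-SVP. The saddle point carries a C3-C8 bond order of 0.34 at the transition state and an O1-C4 bond order of 0.60. C3-C8 has made 34% of its change in bond order, and O1-C4 has made 34% of its change in bond order.

B: And the four bonds of the ring that are drawn double on one side?

A: The saddle point has a C2-O1 bond order of 1.25 and a C4-C9 bond order of 1.23. The other two stand at a C3-C2 bond order of 1.47 and a C9-C8 bond order of 1.49.

B: What of the charges on the atoms of the breaking bond?

A: O1 has a charge of -0.37 e on O1 at the reactant end of the path and a charge of -0.42 e on O1 at the transition state. C4 has a charge of -0.05 e on C4 at the reactant end of the path and a charge of -0.09 e on C4 at the transition state.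

B: How do the bond changes run along the path?

A: Along the path the bonds change in one stage. At the transition state, O1-C4 and C3-C8 are about equally far along, with a synchronicity of 1.00 at the transition state.

B: And the position of the saddle point on the path?

A: The blind forecast that the transition state would be early holds: this is an early transition state.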